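`C=C[C:5]#[N+:9][O-:3].CN(C)/[CH:6]=[CH:7]/C#N`

Let us start at the board with the ring of atoms in which the bonds change: C5, N9, O3, C6 and C7, five atoms in a loop. Three of them come from `C=C[C:5]#[N+:9][O-:3]`, where C5 carries a vinyl group, N9 holds the formal positive charge and O3 the formal negative one. The other two come from `CN(C)/[CH:6]=[CH:7]/C#N`, where C6 bears the dimethylamino group and C7 bears the cyano group. We close the loop and get `C=C[C:5]1=[N:9][O:3][C@@H:6](N(C)C)[C@@H:7]1C#N`, a five-membered ring with the vinyl group, the cyano group and the dimethylamino group on three neighbouring carbons.

We go round the loop bond by bond. C5-C7 forms, and O3-C6 forms; these are the two new bonds. C5-N9 is drawn triple on the left and double on the right. C7-C6 drops to a single bond. N9-O3 is drawn single on both sides, and we leave it there.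

Now the questions we write beside the drawing. Where on the path does the transition state lie? How high is it? Do the two new bonds change together, or one after the other? And where do the atoms stand at the end of the stretch?

We need two conventions to read anything further. On the bonding side, charges are IAO charges and bond orders are Wiberg bond orders in the IAO basis. On the energy side, unless something else is named, an energy here is an electronic energy at B3LYP-D3(BJ)/def2-SVP in the gas phase, and a barrier is counted from the complex of the two partners.

We walk from the reactant end and look at the two gaps that have to close, the one between the carbons and the one between oxygen and carbon. For the place of the saddle point, the transition state lies at 25% of the stretch of the path in which the bonds change. We stop at that very place and look at both gaps: at 25% of the stretch of the path in which the bonds change the electronic energy at B3LYP-D3(BJ)/def2-SVP in the gas phase is 18.1 kcal/mol above the complex of the two partners, with C5-C7 at 2.17 Å (bond order 0.31), O3-C6 at 2.47 Å (0.15).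

That brings us to the height. For the climb the calculation finds a barrier of 18.1 kcal/mol in electronic energy above the complex of the two partners at B3LYP-D3(BJ)/def2-SVP in the gas phase. On the same geometries, a second functional with a wider basis returns a barrier of 19.9 kcal/mol in electronic energy above the complex of the two partners at ωB97M-V/def2-TZVP//B3LYP-D3(BJ)/def2-SVP in the gas phase.

Next the question of sequence, which we put to the whole path and to both new bonds. Here along the path O3-C6 lags behind C5-C7. We can pin each bond to a place of its own. For the carbon-carbon bond, C5-C7 reaches half of its change at 35% of the stretch of the path in which the bonds change. For the bond from oxygen, O3-C6 reaches half of its change at 67% of that stretch.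

What remains is the product end of the stretch. There we look once again at the same two distances and at the energy that belongs to them, now with the loop of five atoms closed as drawn on the right of the board: at 100% of the stretch of the path in which the bonds change the electronic energy at B3LYP-D3(BJ)/def2-SVP in the gas phase is 17.0 kcal/mol below the complex of the two partners, with C5-C7 at 1.53 Å (bond order 0.94), O3-C6 at 1.57 Å (0.78).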